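The forecaster's first thought went to the ring in this drawing: `C[Si](C)(C)CN1[CH2:1][CH:2]=[CH:4][CH2:7]1>>C[Si](C)(C)Cn1[cH:1][cH:2][cH:4][cH:7]1.[H][H]`. As drawn, from left to right, this step is a loss of dihydrogen from a five-membered ring (a 1,4-elimination across the ring). The ring has five atoms. Nitrogen joins C1 and C7, and C2 and C4 carry the double bond. A silylmethyl group stands on nitrogen. H1 sits on C1 and H7 sits on C7. Both ring carbons that lose hydrogen are bonded to nitrogen, so the two hydrogens leave from either side of it. The bonds H1-C1 and C7-H7 break, and H1-H7 forms. In the product ring C1-C2 and C4-C7 rise to double bonds, and C2-C4 drops to a single bond.

The forecaster reasoned that H1 and H7 would leave in a single cyclic transition state. It reasoned that the gain of a pyrrole ring would pay back only in part, because the stabilisation of a five-membered nitrogen ring should count for less than that of a benzene ring. The forecaster argued that two strong carbon-hydrogen bonds would have to be largely broken before the weak early contact between the hydrogens paid much back. The forecaster expected the silylmethyl group to do essentially nothing to the barrier. It thought the barrier should lie with those of eliminations of dihydrogen from dienes.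

For the geometry, a symmetric transition state was expected, with both carbon-hydrogen bonds stretched by a similar amount. The forecaster pictured the forming H1-H7 distance as somewhat longer than in free dihydrogen. The forecaster reasoned that the hydrogen-hydrogen bond would be largely formed at that point and the carbon-hydrogen bonds only partly broken. It concluded that this would be a central transition state.

Now the calculation. The saddle point it locates has a single imaginary frequency of 1643i cm-1. What follows is electronic energy at B3LYP-D3(BJ)/def2-SVP in the gas phase wherever nothing else is named, with each barrier counted from the reactant at its lowest located minimum. Between the two sides of the drawing stands a reaction energy in electronic energy between the separate, relaxed molecules of the two sides at B3LYP-D3(BJ)/def2-SVP in the gas phase that comes to 1.5 kcal/mol. The climb to the saddle point comes out as a barrier of 45.1 kcal/mol in electronic energy above the reactant at its lowest located minimum at B3LYP-D3(BJ)/def2-SVP in the gas phase. The blind forecast of 45.0 kcal/mol for the barrier in electronic energy above the reactant at its lowest located minimum at B3LYP-D3(BJ)/def2-SVP in the gas phase came out 0.1 kcal/mol too low, which counts as a hit.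

Turning to the geometry, the forming bond has H1-H7 measuring 1.12 Å at the transition state. The forecast of 0.98 Å for H1-H7 came out 0.14 Å too short. In the departing molecule the calculation then has H1-H7 measuring 0.76 Å at the product end of the path. On the C1 side of the ring the optimised structures have H1-C1 measuring 1.12 Å at the reactant end of the path and H1-C1 measuring 1.49 Å at the transition state. The forecast of 1.48 Å for H1-C1 came out 0.01 Å too short, which counts as a hit. The other side of the ring has C7-H7 measuring 1.12 Å at the reactant end of the path and C7-H7 measuring 1.50 Å at the transition state.

By bond order is meant the Wiberg bond order in the IAO basis, by charge the IAO charge. The three bonds in play have H1-H7 with a bond order of 0.39 at the transition state, H1-C1 with a bond order of 0.49 and C7-H7 with a bond order of 0.48. The carbon frame of the ring has C1-C2 with a bond order of 1.21, C4-C7 with a bond order of 1.21 and C2-C4 with a bond order of 1.67. For the charge on a departing hydrogen, the calculation sets 0.10 e on H1 at the reactant end of the path beside -0.02 e on H1 at the transition state. As for the motion across the saddle point, of the stretching of the three forming and breaking bonds in the imaginary mode, H1-H7 makes up 59%. Along the path the bonds change in one stage, and along the path C7-H7 and H1-C1 change together.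

How far has each bond come at the saddle point? H1-H7 has made 39% of its change in bond order at the transition state. H1-C1 has made 47% of its change in bond order, and C7-H7 has made 48% of its change in bond order. The hydrogen-hydrogen bond is thus less fully formed than the forecaster expected. On average the three forming and breaking bonds stand at 45% of their change in bond order. The blind forecast that the transition state would be central holds: the saddle point is central.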